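`C[C@@H:3]1[C:4](=[O:1])[CH2:2][CH:9]=[C:8]1c1ccc(Cl)cc1>>C/[CH:3]=[C:8](/c1ccc(Cl)cc1)[CH:9]=[CH2:2].[C-:4]#[O+:1]`

`C[Si](C)(C)[C:8]1=[CH:9][CH2:2][C:4](=[O:1])[C@H:3]1C>>C[Si](C)(C)/[C:8](=[CH:3]/C)[CH:9]=[CH2:2].[C-:4]#[O+:1]`

Taken from left to right as drawn, each of the two reactions is a cheletropic loss of carbon monoxide from a cyclic ketone to a diene.

One group separates the two structures: the 4-chlorophenyl member carries a 4-chlorophenyl group where the trimethylsilyl member carries a trimethylsilyl group. On the left-hand side of each reaction stands one molecule, a five-membered ring of C2, C3, C4, C8 and C9, in which C4 is the ketone carbon bearing O1, C2 is a methylene, C3 bears a methyl group, and C8 and C9 share the ring double bond. On the right-hand side stand two molecules: an open-chain diene and carbon monoxide, which consists of C4 and O1. In both members, C3-C4 and C2-C4 are gone. C3-C8 rises to a double bond, C9-C2 rises to a double bond, and C8-C9 drops to a single bond, giving the diene chain C3, C8, C9, C2. C4-O1 rises to a triple bond. The changed group stands on C8 on both sides of each reaction. C8 is an atom whose bonds change, through C3-C8 and C8-C9. It is a neighbour of C3, one end of C3-C4, and has no bond to C4 or C2.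

A difference of 1.0 kcal/mol or less is too close to call; above that, the lower reaction energy is the more negative or less positive one; gas phase and electronic energy are common to the four reaction energies; the four numbers rest on the structures optimised at B3LYP-D3(BJ)/def2-SVP; a reaction energy is, for both members, the difference between the separate, relaxed molecules of the two sides, left-hand side subtracted from right-hand side.

For the reaction energy at B3LYP/def2-SVP the calculation returns 27.8 kcal/mol for the 4-chlorophenyl member and 28.5 kcal/mol for the trimethylsilyl member: too close to call, the difference being 0.7 kcal/mol.

At B3LYP-D3(BJ)/def2-SVP the 4-chlorophenyl member shows a reaction energy of 31.6 kcal/mol, the trimethylsilyl member one of 32.7 kcal/mol: a difference of 1.1 kcal/mol, and the 4-chlorophenyl member lies lower.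

The difference, the trimethylsilyl member's reaction energy less the 4-chlorophenyl member's, is itself a reaction energy: that of a formal exchange, the trimethylsilyl member's reaction run forwards and the 4-chlorophenyl member's run backwards.

The 4-chlorophenyl member's reaction energy shifts by +3.8 kcal/mol between B3LYP/def2-SVP and B3LYP-D3(BJ)/def2-SVP; the trimethylsilyl member's shifts by +4.2 kcal/mol: the difference goes from +0.7 kcal/mol to +1.1 kcal/mol, a change of 0.4 kcal/mol.

In this class, where 320 pairs of 264 reactions are counted, the median shift of a reaction energy is 3.9 kcal/mol in size, the median change of a difference 0.2 kcal/mol; eight in ten differences change by 0.4 kcal/mol or less; of 192 pairs with a lower member at B3LYP/def2-SVP, that member is still the lower at B3LYP-D3(BJ)/def2-SVP in 178, the other one in none, and the call is too close in 14; the pairs counted for the class include this pair.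

Given a further pair from this class, carry the difference at B3LYP/def2-SVP over unchanged; eight times out of ten the difference at B3LYP-D3(BJ)/def2-SVP lies within 0.4 kcal/mol of that; of the 192 ranked pairs the ranking survives in 178; single reaction energies are shifted at least twice as much, 3.9 kcal/mol against 0.2 kcal/mol in the median; the accuracy of either level is not what these counts test.

For this pair the rule is off by 0.4 kcal/mol, a miss within the 0.4 kcal/mol that covers eight pairs in ten; the call is too close at B3LYP/def2-SVP; at B3LYP-D3(BJ)/def2-SVP the lower reaction energy belongs to the 4-chlorophenyl member.

How often such an estimate holds was counted on some computed cases of the class; for further cases it may hold less often.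

On the same geometries the more reliable ωB97M-V/def2-TZVP gives reaction energies of +26.6 kcal/mol for the 4-chlorophenyl member and +27.6 kcal/mol for the trimethylsilyl member.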